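For the step `C[C@@H:8]1[N:6]=[N:2][CH2:7][CH:1]=[C:4]1C1CC1>>C/[CH:8]=[C:4](/C1CC1)[CH:1]=[CH2:7].[N:6]#[N:2]`, how high is the barrier, how long are the two breaking bonds at the transition state and what does that transition state look like?

The forecaster thought of the driving force at once and judged it enormous, since the products would be a dinitrogen molecule and a conjugated diene. Read off the drawing, the reactant is a six-membered ring in which C8 is bonded to N6, C7 is bonded to N2, and N2 and N6 are joined by a double bond. C1 and C4 share the ring's carbon-carbon double bond, C8 bears a methyl group and C4 bears a cyclopropyl group. C8-N6 and C7-N2 break, N2-N6 rises to a triple bond, C8-C4 and C1-C7 rise to double bonds, and C4-C1 drops to a single bond. As drawn, from left to right, this step is a retro-Diels-Alder loss of dinitrogen from a 3,6-dihydropyridazine to a diene.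

The forecaster reasoned that such an exergonic step should have an early transition state, with the ring still largely intact. The two breaking bonds should be stretched only moderately beyond a normal single bond, and the nitrogen-nitrogen bond should stand only partway to a triple bond. The forecaster concluded that the barrier should be lower than for an all-carbon counterpart. The forecaster argued that the methyl group on C8 should let C8-N6 stretch further, and that C7-N2 should trail slightly with only hydrogens on C7.

Now to the calculation. For the energies, unless something else is named, an energy here is a free energy (low modes after Grimme, 1 atm) at ωB97M-V/def2-TZVP on geometries from B3LYP-D3(BJ)/def2-SVP in the gas phase, and a barrier is counted from the reactant at its lowest located minimum. The energy balance of the whole step is a reaction energy in free energy (low modes after Grimme, 1 atm) between the separate, relaxed molecules of the two sides at ωB97M-V/def2-TZVP//B3LYP-D3(BJ)/def2-SVP in the gas phase that comes to -49.7 kcal/mol. For the height of the climb, keeping the structures of the saddle point and of the minima on both sides as B3LYP-D3(BJ)/def2-SVP gave them, the barrier in free energy (low modes after Grimme, 1 atm) above the reactant at its lowest located minimum in the gas phase is 11.8 kcal/mol at B3LYP-D3(BJ)/def2-SVP, 10.7 kcal/mol at B3LYP/6-31G(d), 14.8 kcal/mol at PBE0-D3(BJ)/def2-TZVP, 18.4 kcal/mol at ωB97X-D/def2-SVP and 16.0 kcal/mol at ωB97M-V/def2-TZVP. The blind forecast of 24.0 kcal/mol for the barrier in free energy (low modes after Grimme, 1 atm) above the reactant at its lowest located minimum at ωB97M-V/def2-TZVP//B3LYP-D3(BJ)/def2-SVP in the gas phase lies 8.0 kcal/mol over the calculated value.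

Next come the two breaking bonds. The optimised structures give a C8-N6 distance of 1.51 Å at the reactant end of the path and a C8-N6 distance of 1.85 Å at the transition state. The forecast of 2.05 Å for C8-N6 is 0.20 Å longer than the calculated value. The partner bond comes with a C7-N2 distance of 1.50 Å at the reactant end of the path and a C7-N2 distance of 1.88 Å at the transition state. The forecast of 1.95 Å for C7-N2 is 0.07 Å longer than the calculated value and counts as a hit.

To follow the bonds along the path, by bond order is meant the Wiberg bond order in the IAO basis, by charge the IAO charge, at B3LYP-D3(BJ)/def2-SVP. The path runs in one stage, and along the path C7-N2 and C8-N6 change together. The two breaking bonds carry C8-N6 with a bond order of 0.56 at the transition state and C7-N2 with a bond order of 0.55. On the carbon frame the calculation has C8-C4 with a bond order of 1.23, C1-C7 with a bond order of 1.31 and C4-C1 with a bond order of 1.53. The nitrogen pair stands at N2-N6 with a bond order of 2.38. C8-N6 has covered 41% of the way to its product bond order, and C7-N2 has covered 43% of the way to its product bond order. On average the two breaking bonds stand at 42% of their change in bond order, with a synchronicity of 0.97 at the transition state. The blind forecast that the transition state would be early does not hold: the transition state is central.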